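`[CH:4]#[N+:8][S-:1].C[C:9](C)=[CH:3]c1ccoc1>>C[C:9]1(C)[S:1][N:8]=[CH:4][C@@H:3]1c1ccoc1`

`C[C:4]#[N+:8][S-:1].C[C:9](C)=[CH:3]c1ccoc1>>C[C:4]1=[N:8][S:1][C:9](C)(C)[C@H:3]1c1ccoc1`

The two reactions drawn here belong to one class: read from left to right, each is a 1,3-dipolar cycloaddition of a nitrile sulfide to an alkene.

The single change between the two structures stands on C4, the carbon end of the nitrile sulfide: the hydrogen member has a hydrogen atom there, and the methyl member has a methyl group. In each member the nitrile sulfide is a chain of three atoms, with C4 triply bonded to N8 and N8 singly bonded to S1; the formal positive charge lies on N8 and the formal negative charge on S1. The alkene partner is identical in the two reactions. Its C3-C9 double bond joins C9, which carries two methyl groups, to C3, which carries one hydrogen atom and a furan ring. Two bonds form in both reactions, C4-C3 and S1-C9, and none breaks as drawn. C4-N8 drops to a double bond, and C3-C9 drops to a single bond. C4 is an atom that takes up a new bond, so the changed group sits directly on a reacting atom. Each product is a neutral five-membered ring of one sulfur, one nitrogen and three carbon atoms. The ring runs S1, N8, C4, C3, C9 and back to S1, with C4 and N8 doubly bonded, the two methyl groups on C9 and the furan ring on C3.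

At 1.0 kcal/mol or less a gap counts as too close to call; the geometries come from B3LYP-D3(BJ)/def2-SVP for both levels; for either member a barrier is the height above the separated molecules; all barriers here are electronic energies in the gas phase.

At B3LYP/def2-SVP the barrier is 15.5 kcal/mol for the hydrogen member and 17.7 kcal/mol for the methyl member: the two lie 2.2 kcal/mol apart, and the hydrogen member has the lower barrier.

At B3LYP-D3(BJ)/def2-SVP, the hydrogen member has a barrier of 6.8 kcal/mol and the methyl member one of 6.6 kcal/mol; with 0.2 kcal/mol between the two, the barriers are too close to call.

The hydrogen member's barrier moves by -8.7 kcal/mol from B3LYP/def2-SVP to B3LYP-D3(BJ)/def2-SVP, the methyl member's by -11.1 kcal/mol: the gap (the methyl member's barrier less the hydrogen member's) goes from +2.2 kcal/mol to -0.2 kcal/mol and so moves by 2.4 kcal/mol.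

For the 522 pairs counted in this class, which 364 reactions make up, the same change of level moves a barrier by 9.3 kcal/mol in the median and a pair's gap by 0.6 kcal/mol, sizes without sign; eight of ten gaps move by 1.8 kcal/mol or less; of the 317 pairs whose gap is called at B3LYP/def2-SVP, the order at B3LYP-D3(BJ)/def2-SVP is the same in 227, the reverse in 8 and too close to call in 82; the count takes in this pair too.

Turning to a further pair of the class, take the gap at B3LYP/def2-SVP as the estimate of the gap at B3LYP-D3(BJ)/def2-SVP, usually to within 1.8 kcal/mol; a single barrier is another matter: its median move, 9.3 kcal/mol, is at least twice the gap's, 0.6 kcal/mol; none of these numbers says how accurate either level is.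

The gap of this pair moves by 2.4 kcal/mol, which lies beyond the 1.8 kcal/mol that covers eight cases of ten; the order of the two is called at B3LYP/def2-SVP and too close to call at B3LYP-D3(BJ)/def2-SVP.

How often such an estimate holds was counted on some computed cases of the class; for further cases it may hold less often.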